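The ring of atoms in which the bonds change is the place to start, and it can be traced in this reaction: `CO/[CH:4]=[CH:2]/[CH:7]=[CH2:5].C=C[CH:6]=[O:1]>>C=C[C@@H:6]1[CH2:5][CH:7]=[CH:2][C@H:4](OC)[O:1]1`.

The step drawn here, read from left to right, is a hetero-Diels-Alder reaction of a diene with a heterodienophile.

At the saddle point the reacting atoms O1, C6, C5, C7, C2 and C4 form a ring of six atoms, and the shape is endo, with the vinyl group as the reference. The diene is a four-carbon chain running C4, C2, C7, C5. C4 carries a methoxy group and one hydrogen, and C5 is a methylene end. The heterodienophile is an aldehyde: C6 is doubly bonded to O1 and carries a hydrogen and a vinyl group. Two bonds form: C5-C6 and C4-O1. C7-C2 rises to a double bond. C5-C7 drops to a single bond, C2-C4 drops to a single bond, and C6-O1 drops to a single bond. The product has a new six-membered ring with one oxygen: O1 links C4, bearing the methoxy group, to C6, bearing the vinyl group, and C5 is now a ring methylene.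

In this class two molecules meet at the saddle point; level, geometries and harmonic frequencies: B3LYP-D3(BJ)/def2-SVP, gas phase; both barriers count from the separated molecules. A barrier with zero-point energy is the electronic barrier plus the change in the energy that vibrations retain at absolute zero. This step has an electronic barrier of 16.7 kcal/mol; with zero-point energy it stands at 18.2 kcal/mol: a correction of +1.5 kcal/mol. 630 steps of the class are counted: their median correction is +2.0 kcal/mol, and four of five run from +1.4 kcal/mol to +2.5 kcal/mol; this step's correction lies inside that range. A margin of 0.6 kcal/mol around the electronic barrier plus 2.0 kcal/mol took in at least four in five of these steps: keep it for a further step. This step's own sum, 18.7 kcal/mol, misses the computed 18.2 kcal/mol by 0.5 kcal/mol: inside the margin.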